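In `C[Si](C)(C)[C:9]1=[CH:6][C@@H:5]2[O:8][C:2](=O)[C@H:4]1[CH:1]=[C:3]2Br>>C[Si](C)(C)[c:9]1[cH:6][cH:5][c:3](Br)[cH:1][cH:4]1.O=[C:2]=[O:8]`, the trimethylsilyl group sits on C9 and the bromine atom on C3, and each of these two carbons is bonded directly to a bridgehead carbon of the reactant: C9 to C4, and C3 to C5. The step drawn here, read from left to right, is a retro-Diels-Alder loss of carbon dioxide from the bicyclic adduct of a 2-pyrone and an alkyne. The reactant `C[Si](C)(C)[C:9]1=[CH:6][C@@H:5]2[O:8][C:2](=O)[C@H:4]1[CH:1]=[C:3]2Br` is a bicycle whose bridgeheads C4 and C5 are joined by three bridges of two atoms each: C9 and C6, C1 and C3, C2 and O8. The bridges C9 to C6 and C1 to C3 are drawn as double bonds. The third bridge is a cyclic ester unit, in which C2 carries a carbonyl oxygen and is singly bonded to O8. C4 bears one hydrogen atom and is bonded to the carbonyl carbon C2, to the silyl-bearing C9 and to C1, which carries a hydrogen atom. C5 bears one hydrogen atom and is bonded to the ester oxygen O8, to the bromine-bearing C3 and to C6, which also carries a hydrogen atom. The bridgehead on the carbonyl side thus has the silyl-bearing carbon as its neighbour, and the bridgehead on the oxygen side has the bromine-bearing carbon.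

Two bonds break in this step: C4-C2 and C5-O8. These are the bonds that tie the ester bridge to the bridgeheads, and their loss releases C2 and O8 as `O=[C:2]=[O:8]`. C2 leaves with its carbonyl oxygen and with O8, and O8-C2 rises to a double bond. The carbons C4, C9, C6, C5, C3 and C1 already form a six-membered ring in the reactant, and that ring stays closed to give the benzene ring of `C[Si](C)(C)[c:9]1[cH:6][cH:5][c:3](Br)[cH:1][cH:4]1`. C4-C9, C4-C1, C6-C5 and C5-C3, drawn single in the reactant, gain double-bond character, while C9-C6 and C1-C3, drawn double, become bonds of the benzene ring. No hydrogen atom moves, and the silyl group and the bromine atom stay on their carbons, C9 and C3, which stand opposite each other in the product ring. Both cleavages belong to the same step; the question is how far C4-C2 and C5-O8 have come at its saddle point, and where that point stands among the steps of its class.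

How far a bond has come means the share that it has made of its change in Wiberg bond order between the path's two ends; energies are electronic, at B3LYP-D3(BJ)/def2-SVP, in the gas phase, counted from the minimum at the reactant end of the path. The barrier comes to 15.3 kcal/mol, the reaction energy to -50.9 kcal/mol. At the saddle point C4-C2 measures 1.74 Å (bond order 0.66) and C5-O8 measures 1.94 Å (bond order 0.44). There the two breaking bonds have come 39% of their way on the mean; in its class, 372 steps computed alike, the median is 39% and eight of ten lie between 36% and 41%: this step lies inside that span. These steps split at their median reaction energy, -53.4 kcal/mol: the more downhill half has its saddle points at a median of 39%, the other half at 39%: within a point of each other: in this class the two halves do not part; this step is of the less downhill half. From class to class: of the 167 classes computed alike, the third whose median reaction energies are the most downhill (-107.9 kcal/mol to -35.0 kcal/mol) has its classes' saddle points at a median of 26%, the middle third 39%, the third at the uphill end (-7.8 kcal/mol to +38.4 kcal/mol) 51%; this step's class, at -53.4 kcal/mol, is of the first third; for related steps textbooks know this direction, the more downhill the earlier the saddle point, as the Hammond postulate. Of every 100 steps of this step's class 0 have the bond in C4-C2's place further along at the saddle point, 83 the one in C5-O8's place, and in 17 the two are level or no call can be made; in this step C5-O8 is the further along. Eight of ten or more of the steps of this step's class keep within 3 points of its median; allow for as much on a next step of the class.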